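`C[Si](C)(C)[C@:9]12[CH:7]=[CH:6][C@H:3]([O:1][C:11]1=O)[CH:10]=[C:4]2C(F)F`

The bonds to break are C9-C11 and C3-O1, and the bonds to make are none, as we read the reaction on the board: `C[Si](C)(C)[C@:9]12[CH:7]=[CH:6][C@H:3]([O:1][C:11]1=O)[CH:10]=[C:4]2C(F)F>>C[Si](C)(C)[c:9]1[cH:7][cH:6][cH:3][cH:10][c:4]1C(F)F.O=[C:11]=[O:1]`. As drawn, from left to right, this step is a retro-Diels-Alder loss of carbon dioxide from the bicyclic adduct of a 2-pyrone and an alkyne.

Let us walk round the structure. C9 carries the trimethylsilyl group and C4 carries the difluoromethyl group. O1 and C11 bridge C3 and C9, and C11 also carries a doubly bonded oxygen. On the right-hand side O1-C11 rises to a double bond, and these atoms leave with that second oxygen as carbon dioxide. How high is the barrier of this step? And what becomes of that number when we change the kind of energy, the level or the medium?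

We need a convention before we quote anything: unless something else is named, an energy here is an electronic energy at ωB97M-V/def2-TZVP on geometries from B3LYP-D3(BJ)/def2-SVP in the gas phase, and a barrier is counted from the reactant at its lowest located minimum. For our saddle point, the calculation gives a barrier of 18.5 kcal/mol in electronic energy above the reactant at its lowest located minimum at ωB97M-V/def2-TZVP//B3LYP-D3(BJ)/def2-SVP in the gas phase.

Now we go through the kinds of energy, one at a time. Adding the zero-point term, we arrive at a barrier of 17.0 kcal/mol in electronic energy with zero-point energy above the reactant at its lowest located minimum at ωB97M-V/def2-TZVP//B3LYP-D3(BJ)/def2-SVP in the gas phase. Enthalpy gives us a barrier of 17.1 kcal/mol in enthalpy above the reactant at its lowest located minimum at ωB97M-V/def2-TZVP//B3LYP-D3(BJ)/def2-SVP in the gas phase.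

The next kind is the one that enters a rate constant through transition state theory, the work it takes to carry a mole of reactant up to the saddle point at constant temperature and pressure.

Here we write down a barrier of 17.1 kcal/mol in free energy (harmonic, 1 atm) above the reactant at its lowest located minimum at ωB97M-V/def2-TZVP//B3LYP-D3(BJ)/def2-SVP in the gas phase. Changing the treatment of the low modes, we have a barrier of 17.0 kcal/mol in free energy (low modes after Grimme, 1 atm) above the reactant at its lowest located minimum at ωB97M-V/def2-TZVP//B3LYP-D3(BJ)/def2-SVP in the gas phase. Changing the standard state, we have a barrier of 17.1 kcal/mol in free energy (harmonic, 1 M) above the reactant at its lowest located minimum at ωB97M-V/def2-TZVP//B3LYP-D3(BJ)/def2-SVP in the gas phase. With both changes in place, the board shows a barrier of 17.0 kcal/mol in free energy (low modes after Grimme, 1 M) above the reactant at its lowest located minimum at ωB97M-V/def2-TZVP//B3LYP-D3(BJ)/def2-SVP in the gas phase.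

Next we keep the geometries and change the method applied to them. The barrier in electronic energy above the reactant at its lowest located minimum in the gas phase, always with the saddle point and the minima on both sides as optimised at B3LYP-D3(BJ)/def2-SVP, comes to 13.6 kcal/mol at B3LYP-D3(BJ)/def2-SVP, 13.1 kcal/mol at B3LYP-D3(BJ)/6-31G(d), 12.3 kcal/mol at B3LYP-D3(BJ)/def2-TZVP and 18.5 kcal/mol at ωB97M-V/def2-TZVP. We stay with one functional for a moment: set against B3LYP-D3(BJ)/def2-SVP, B3LYP-D3(BJ)/6-31G(d)//B3LYP-D3(BJ)/def2-SVP moves the barrier, counted from the reactant at its lowest located minimum, by 0.5 kcal/mol, which counts as about the same, both in electronic energy in the gas phase, and set against B3LYP-D3(BJ)/def2-SVP, B3LYP-D3(BJ)/def2-TZVP//B3LYP-D3(BJ)/def2-SVP lowers the barrier, counted from the reactant at its lowest located minimum, by 1.3 kcal/mol, both in electronic energy in the gas phase.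

Last of all, we take the remaining shifts in pairs. Going from the gas phase to a conductor-like polarizable continuum model of acetonitrile at B3LYP-D3(BJ)/def2-SVP, in electronic energy, moves the barrier, counted from the reactant at its lowest located minimum, by 0.6 kcal/mol, which counts as about the same, and going from the gas phase to the SMD (solvation model based on density) continuum model of acetonitrile at B3LYP-D3(BJ)/def2-SVP, in electronic energy, moves the barrier, counted from the reactant at its lowest located minimum, by 0.5 kcal/mol, which counts as about the same. Going from the gas phase to a conductor-like polarizable continuum model of toluene at B3LYP-D3(BJ)/def2-SVP, in electronic energy, moves the barrier, counted from the reactant at its lowest located minimum, by 0.3 kcal/mol, which counts as about the same, and going from the gas phase to the SMD (solvation model based on density) continuum model of toluene at B3LYP-D3(BJ)/def2-SVP, in electronic energy, moves the barrier, counted from the reactant at its lowest located minimum, by 0.2 kcal/mol, which counts as about the same.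

Where does the step lead? We note a reaction energy in electronic energy between the minima at the two ends of the path at B3LYP-D3(BJ)/def2-SVP in the gas phase that comes to -53.7 kcal/mol. The step ends with a reaction energy in electronic energy between the minima at the two ends of the path at ωB97M-V/def2-TZVP//B3LYP-D3(BJ)/def2-SVP in the gas phase that comes to -48.2 kcal/mol.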